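`C=C[N:1]=[N+:5]=[N-:4].C/[CH:8]=[CH:9]/C1CCC1`

Two new bonds have to be made, N1-C8 and N4-C9, and a sceptic checks the labels before believing any arrow. The step as drawn is `C=C[N:1]=[N+:5]=[N-:4].C/[CH:8]=[CH:9]/C1CCC1>>C=C[N:1]1[N:5]=[N:4][C@@H:9](C2CCC2)[C@@H:8]1C`.

Go through it atom by atom. N1 is the azide nitrogen that carries the vinyl group, N5 is the central nitrogen of the chain, and N4 is its terminal nitrogen. On the other partner, C8 carries the methyl group and C9 carries the cyclobutyl ring, and these two carbons share the double bond. N1 therefore pairs with C8, and N4 pairs with C9. Count the ring on the right of the arrow: N1, N5, N4, C9 and C8, five atoms. The drawing also demands two changes inside the partners: C8-C9 drops to a single bond, and so does N1-N5. The vinyl group and the cyclobutyl ring appear on both sides as they were.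

The step drawn here, read from left to right, is a 1,3-dipolar cycloaddition of an azide to an alkene.

A name is only a name, so the numbers have to be tested one at a time, and each needs its terms stated. Here, what follows is electronic energy at B3LYP-D3(BJ)/def2-SVP in the gas phase, with each barrier counted from the complex of the two partners, wherever nothing else is named. For the bonds, the bond orders are of Wiberg's kind, in the IAO basis and the charges are IAO charges.

Take a point on the climb: how far apart are N1 and C8, and N4 and C9? 27% of the way along the stretch of the path in which the bonds change, the electronic energy at B3LYP-D3(BJ)/def2-SVP in the gas phase lies 17.0 kcal/mol above the complex of the two partners; N1-C8 measures 2.35 Å (bond order 0.15), N4-C9 measures 2.34 Å (0.18).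

Where, then, is the transition state? The transition state lies at 43% of the stretch of the path in which the bonds change.

And how far have the bond changes come by that saddle point? Judged by how far the bond changes have come at the transition state, 34% on average (under 40% early, over 60% late), the transition state is early; the per cent of the stretch says where it lies on the way, which is another measure.

How high is the saddle point, and does one method suffice to say so? The calculation gives a 19.1 kcal/mol barrier above the complex of the two partners, in electronic energy at B3LYP-D3(BJ)/def2-SVP in the gas phase. A second check stands right beside it: a 24.6 kcal/mol barrier above the complex of the two partners, in electronic energy at ωB97M-V/def2-TZVP//B3LYP-D3(BJ)/def2-SVP in the gas phase.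

Could a hidden intermediate lurk on the way? The path runs in one stage.

What do N1-C8 and N4-C9 look like further along? 73% of the way along the stretch of the path in which the bonds change, the electronic energy at B3LYP-D3(BJ)/def2-SVP in the gas phase lies 8.7 kcal/mol above the complex of the two partners; N1-C8 measures 1.90 Å (bond order 0.65), N4-C9 measures 1.79 Å (0.75).

The path goes on beyond the point at 73% of that stretch: the energy there is still 31.9 kcal/mol above the minimum at the product end of the path. The calculation assigns the step a reaction energy of -23.2 kcal/mol between the minima at the two ends of the path, in electronic energy at B3LYP-D3(BJ)/def2-SVP in the gas phase.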